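`O=c1o[cH:9][cH:3][cH:6][c:2]1Cl.O=[N+]([O-])c1ccc([C:8]#[CH:5])cc1>>O=C1O[C@@H:9]2[CH:3]=[CH:6][C@@:2]1(Cl)[C:8](c1ccc([N+](=O)[O-])cc1)=[CH:5]2`

`O=c1o[cH:9][cH:3][cH:6][c:2]1F.O=[N+]([O-])c1ccc([C:8]#[CH:5])cc1>>O=C1O[C@@H:9]2[CH:3]=[CH:6][C@@:2]1(F)[C:8](c1ccc([N+](=O)[O-])cc1)=[CH:5]2`

Taken from left to right as drawn, the one reaction is a Diels-Alder reaction of a 2-pyrone with an alkyne and so is the other.

Same in the chloro member and the fluoro member: the alkyne on the left-hand side, a terminal one, with hydrogen on C5 and a para-nitrophenyl ring on C8. Its partner in each is a pyrone, a ring made up of the lactone carbonyl carbon, the ring oxygen, C9, C3, C6 and C2. Note for later: C9 is the ring carbon bonded to that oxygen, and C2 is the one bonded to the carbonyl carbon. The right-hand side is a single molecule, a bicycle with C2 and C9 as bridgeheads. Bridges link them: C6 and C3; C8 and C5; the carbonyl carbon and the ring oxygen. Two bonds form, C2-C8 and C9-C5, and these join the two molecules of the left-hand side. No bond between two atoms is gone, and no atom leaves. In the drawing, C2-C6 drops to a single bond, and so does C3-C9. C6-C3 rises to a double bond. The C8-C5 triple bond drops to a double bond. The one group changed is the halogen on C2: chlorine in the chloro member, fluorine in the fluoro member. On both sides it sits on C2, an atom whose bonds change, at one end of the new C2-C8 bond.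

A difference of 1.0 kcal/mol or less is too close to call; above that, the lower reaction energy is the more negative or less positive one; neither the kind of energy nor the level changes: each number is an electronic reaction energy at B3LYP-D3(BJ)/def2-SVP; structures are not part of the comparison: reactants and products are the gas-phase ones in both media; both reaction energies are defined alike: the difference between the separate, relaxed molecules of the two sides, with the left-hand side subtracted.

The reaction energies in the gas phase are -33.9 kcal/mol (the chloro member) and -37.4 kcal/mol (the fluoro member); the two differ by 3.5 kcal/mol, with the fluoro member the lower.

Taken in a conductor-like polarizable continuum model of acetonitrile, the reaction energy is -32.5 kcal/mol in the chloro member's case and -36.2 kcal/mol in the fluoro member's: a difference of 3.7 kcal/mol, and the fluoro member lies lower.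

The fluoro member's reaction energy less the chloro member's equals the energy of an exchange on paper, in which the fluoro member's reaction runs forwards and the chloro member's backwards.

The step from the gas phase to the conductor-like model of acetonitrile changes the reaction energy of the chloro member by +1.4 kcal/mol and that of the fluoro member by +1.2 kcal/mol: the difference goes from -3.5 kcal/mol to -3.7 kcal/mol, a change of 0.2 kcal/mol.

From 315 reactions of this class 533 pairs were formed and counted: signs aside, the median is 2.0 kcal/mol for a reaction energy's shift and 0.5 kcal/mol for a difference's change, and 0.9 kcal/mol bounds the change in eight pairs out of ten; a lower member is named in the gas phase in 414 pairs; in the conductor-like model of acetonitrile that member stays lower in 383, gives way in none, and the call is too close in 31; this pair is part of that count.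

If the pair is a new one of this class, no correction is applied: the difference in the gas phase is taken over in the conductor-like model of acetonitrile, and eight times out of ten that misses by 0.9 kcal/mol or less; the lower member stays the lower in 383 of 414 pairs that can be ranked; single reaction energies are shifted at least twice as much, 2.0 kcal/mol against 0.5 kcal/mol in the median; the counts compare one setting with the other and give no verdict on the continuum model.

This pair: a change of 0.2 kcal/mol in the difference, within the 0.9 kcal/mol that covers eight pairs in ten; and the fluoro member keeps the lower reaction energy from the gas phase to the conductor-like model of acetonitrile.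

How often such an estimate holds was counted on some computed cases of the class; for further cases it may hold less often.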